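I begin with the bonds, read off this drawing: `O=[N+]([O-])c1ccc([C:8]#[N+:2][N-:1][C:4](C(F)(F)F)=[CH2:7])cc1>>O=[N+]([O-])c1ccc([C:8]2=[N:2][N:1]=[C:4](C(F)(F)F)[CH2:7]2)cc1`. C8-C7 has to form, and that is the one new bond. No bond breaks as drawn. C4-C7 drops to a single bond. N1-C4 rises to a double bond. C8-N2 goes from triple on the left to double on the right. The nitrophenyl group stands on C8 and the trifluoromethyl group on C4. N2 carries the plus charge and N1 the minus charge on the left. The product holds a five-membered ring.

As drawn, from left to right, this step is a 1,5-electrocyclisation of an N-vinyl nitrile imine.

Now the questions. How high is the saddle point of this step? From which starting point do I count it? Does the number stay put when I change the level on the same structures? Does it move when I change the medium? I take them in that order.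

I need a convention before any number. Unless something else is named, barriers are counted from the reactant at its lowest located minimum and given in electronic energy, in the gas phase, at ωB97M-V/def2-TZVP//B3LYP-D3(BJ)/def2-SVP. On that count the step has a barrier of 15.9 kcal/mol in electronic energy above the reactant at its lowest located minimum at ωB97M-V/def2-TZVP//B3LYP-D3(BJ)/def2-SVP in the gas phase.

Next, the zero. That number stands on the reactant at its lowest located minimum. The minimum at the reactant end of the path is a starting point of its own. From there the step has a barrier of 16.1 kcal/mol in electronic energy above the minimum at the reactant end of the path at ωB97M-V/def2-TZVP//B3LYP-D3(BJ)/def2-SVP in the gas phase.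

Now I hold the structures and swap the level. One set of structures, the saddle point and the minima on both sides as optimised at B3LYP-D3(BJ)/def2-SVP, gives a barrier in electronic energy above the reactant at its lowest located minimum in the gas phase of 21.1 kcal/mol at B3LYP-D3(BJ)/def2-SVP, 19.4 kcal/mol at B3LYP-D3(BJ)/def2-TZVP, 19.5 kcal/mol at ωB97X-D/def2-SVP, 18.1 kcal/mol at ωB97X-D/def2-TZVP and 15.9 kcal/mol at ωB97M-V/def2-TZVP. I want each shift against the level of the geometry itself. With the functional kept, going from B3LYP-D3(BJ)/def2-SVP to B3LYP-D3(BJ)/def2-TZVP//B3LYP-D3(BJ)/def2-SVP, in electronic energy in the gas phase, lowers the barrier, counted from the reactant at its lowest located minimum, by 1.7 kcal/mol. With the basis kept, going from B3LYP-D3(BJ)/def2-SVP to ωB97X-D/def2-SVP//B3LYP-D3(BJ)/def2-SVP, in electronic energy in the gas phase, lowers the barrier, counted from the reactant at its lowest located minimum, by 1.6 kcal/mol. With both swapped, going from B3LYP-D3(BJ)/def2-SVP to ωB97X-D/def2-TZVP//B3LYP-D3(BJ)/def2-SVP, in electronic energy in the gas phase, lowers the barrier, counted from the reactant at its lowest located minimum, by 3.0 kcal/mol.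

Solvent comes last, and I stay on the level of the geometry. I begin with the first solvent under its two continuum models. Going from the gas phase to a conductor-like polarizable continuum model of acetonitrile at B3LYP-D3(BJ)/def2-SVP, in electronic energy, lowers the barrier, counted from the reactant at its lowest located minimum, by 1.5 kcal/mol. Under the other model, going from the gas phase to the SMD (solvation model based on density) continuum model of acetonitrile at B3LYP-D3(BJ)/def2-SVP, in electronic energy, lowers the barrier, counted from the reactant at its lowest located minimum, by 1.5 kcal/mol. Now the second solvent. Under the first model, going from the gas phase to a conductor-like polarizable continuum model of toluene at B3LYP-D3(BJ)/def2-SVP, in electronic energy, moves the barrier, counted from the reactant at its lowest located minimum, by 0.8 kcal/mol: the two values count as about the same. Under the other, going from the gas phase to the SMD (solvation model based on density) continuum model of toluene at B3LYP-D3(BJ)/def2-SVP, in electronic energy, moves the barrier, counted from the reactant at its lowest located minimum, by 0.2 kcal/mol: the two values count as about the same.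

Where does the step lead? I look at the product end of the path now. The step has a -36.3 kcal/mol reaction energy in electronic energy between the minima at the two ends of the path at B3LYP-D3(BJ)/def2-SVP in the gas phase. The same step shows a -48.4 kcal/mol reaction energy in electronic energy between the minima at the two ends of the path at ωB97M-V/def2-TZVP//B3LYP-D3(BJ)/def2-SVP in the gas phase.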